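Bonds to make and break, in `C[C@H](c1c(F)c(F)c(F)c(F)c1F)[CH:5]=[O+:4][BH3-:7]>>C[C@H](c1c(F)c(F)c(F)c(F)c1F)[CH2:5][O:4][BH2:7]`: H7-C5 forms, B7-H7 breaks, and hydrogen H7 moves from boron B7 to carbon C5 within one molecule. The step has one reactant and one product, and no second molecule takes part.

The reactant is an aldehyde whose carbonyl oxygen O4 carries boron B7. As drawn, O4 has a formal plus charge and B7 a formal minus charge. B7 holds three hydrogens, H7 among them, and O4 is its only other neighbour. C5 is the carbonyl carbon: it is double-bonded to O4 and bears one hydrogen. Its remaining neighbour is a saturated stereocentre, drawn with a defined configuration, which bears one hydrogen, a methyl group and a pentafluorophenyl ring. That ring is a six-carbon aromatic ring with fluorine on all five of its free positions, including the two ring carbons on either side of the point of attachment.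

C5-O4 drops to a single bond. What is new in the product: C5 is a methylene carbon bearing the former H7 and its original hydrogen, O4 is a neutral oxygen with single bonds to C5 and boron, and B7 is a neutral boron with two hydrogens.

As drawn, this reaction is a hydride shift from boron to carbon in the Lewis adduct of a borane and a carbonyl compound; a card (the numbers of one class's reactions, counted together) of that class is counted over 31 such reactions that we have computed ourselves; these reactions all start from the adduct of an aldehyde whose formyl group stands on an aromatic ring, a propanal or 2-methylpropanal with an aromatic ring at position 2, or a ketone with an aromatic ring and a saturated carbon on its carbonyl carbon, and borane or dimethylborane, and have their barrier counted from that adduct, not from the free reactants; each holds 13 to 18 non-hydrogen atoms in all. Energies are electronic energies at ωB97M-V/def2-TZVP//B3LYP-D3(BJ)/def2-SVP in the gas phase; a barrier counts from the minimum at the reactant end of the path. The barriers on the card centre on a median of 13.2 kcal/mol and, for eight of ten, stay between 10.1 kcal/mol and 13.5 kcal/mol. With each member left out in turn, the median of the others misses its barrier by 1.3 kcal/mol on the mean and comes within two kcal/mol for 71% of them. For this reaction the estimate, the median of the other members, is 13.1 kcal/mol. This reaction's barrier from the calculation itself is 13.7 kcal/mol. This barrier lies over the upper end of the span in which eight of ten of the card's barriers lie. The estimate missed by 0.6 kcal/mol, too low; that is smaller than the card's mean error of 1.3 kcal/mol. At the saddle point, H7-C5: between 1.93 Å and 2.16 Å in eight of ten of the card's reactions, 2.06 Å by the card's estimate, 2.07 Å in the calculation; B7-H7: between 1.24 Å and 1.26 Å in eight of ten of the card's reactions, 1.24 Å by the card's estimate, 1.24 Å in the calculation.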